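Before any bond is judged, a sceptic wants one thing settled: where do the frontier orbitals of the two molecules lie? The step as drawn is `C=C[C:1]#[N+:3][O-:6].Clc1cccc([C:7]#[N:8])c1>>C=C[c:1]1[n:3][o:6][c:7](-c2cccc(Cl)c2)[n:8]1`. Partner A is `C=C[C:1]#[N+:3][O-:6]`, which bears C1, N3 and O6, and partner B is `[N:8]#[C:7]c1cccc(Cl)c1`, which bears C7 and N8. Here the level is PBE0-D3(BJ)/def2-SVP//B3LYP-D3(BJ)/def2-SVP in the gas phase, energies are told in free energy (harmonic, 1 atm) and a barrier is measured from the complex of the two partners, save where something else is named. Partner A has the HOMO of partner A at -6.8 eV at B3LYP-D3(BJ)/def2-SVP and the LUMO of partner A at -1.6 eV at B3LYP-D3(BJ)/def2-SVP. Partner B, in turn, has the HOMO of partner B at -7.4 eV at B3LYP-D3(BJ)/def2-SVP and the LUMO of partner B at -1.9 eV at B3LYP-D3(BJ)/def2-SVP. Which occupied orbital stands closest to which empty one across the pair? The gap from the HOMO of partner A to the LUMO of partner B at B3LYP-D3(BJ)/def2-SVP, 4.8 eV, is smaller than the gap from the HOMO of partner B to the LUMO of partner A at B3LYP-D3(BJ)/def2-SVP, 5.8 eV. Whether electrons move along that pairing is a separate question, to be put to the transition state.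

Now the drawing itself. As drawn, from left to right, this step is a 1,3-dipolar cycloaddition of a nitrile oxide to a cyano group. A vinyl group stands on C1 and a chlorophenyl ring on C7. Two bonds form, C1-N8 and O6-C7, and the ring of the product holds C1, N3, O6, C7 and N8, five atoms in all. What becomes of N3-O6, C1-N3 and N8-C7, which all stay in that ring? Do the two new bonds come in step, or in sequence? Is there any intermediate on the way?

Start with the geometry. The optimised transition state has C1-N8 at 2.03 Å and O6-C7 at 2.29 Å at the transition state. The finished ring has a C1-N8 distance of 1.38 Å at the product end of the path and an O6-C7 distance of 1.35 Å. Distance is one measure; shared electrons are another. The charges are IAO charges and the bond orders are of Wiberg's kind, in the IAO basis, at B3LYP-D3(BJ)/def2-SVP. The calculation assigns a bond order of 0.32 for C1-N8 at the transition state and a bond order of 0.20 for O6-C7. Put as progress, C1-N8 has made 26% of its change in bond order, and O6-C7 has made 18% of its change in bond order. Along the path O6-C7 lags behind C1-N8. The three bonds kept in the ring stand at a bond order of 1.36 for N3-O6 at the transition state, a bond order of 2.06 for C1-N3 and a bond order of 2.56 for N8-C7.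

Where on the path does this structure lie? The two forming bonds have made 22% of their change in bond order on average, and the transition state is early. And the intermediate? The path runs in one stage.

Back to the orbitals: do electrons pass between the partners on the way up? The transition state carries a net charge of -0.01 e on partner A at the transition state and a net charge of 0.01 e on partner B at the transition state. What does it cost to bend each molecule into shape? In the calculation, the electronic distortion energy of partner B at B3LYP-D3(BJ)/def2-SVP in the gas phase, 4.2 kcal/mol, is smaller than that of partner A, 20.7 kcal/mol. Set against that cost stands an electronic interaction energy of -16.5 kcal/mol between the two distorted partners at the transition state at B3LYP-D3(BJ)/def2-SVP in the gas phase.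

Only now is the height worth asking about. The calculation gives a barrier of 20.3 kcal/mol at PBE0-D3(BJ)/def2-SVP//B3LYP-D3(BJ)/def2-SVP in the gas phase, in free energy (harmonic, 1 atm), above the complex of the two partners. And where does the step end? The path closes with a -49.4 kcal/mol reaction energy at PBE0-D3(BJ)/def2-SVP//B3LYP-D3(BJ)/def2-SVP in the gas phase, in free energy (harmonic, 1 atm), between the minima at the two ends of the path.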